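Here is the step as drawn: `CC[C:1]#[N+:7][CH-:10][C:9]1=[C:3]([CH3:4])CCC1>>CC/[CH:1]=[N:7]/[CH:10]=[C:9]1/CCC[C:3]1=[CH2:4]`. Start with the groups around the reacting atoms. C1 carries an ethyl group and is triple-bonded to N7, which holds the formal positive charge. N7 is joined to C10, a carbon with one hydrogen and the formal negative charge. C10 in turn is attached to C9, a member of a five-membered ring. C9 is double-bonded to its ring neighbour C3, and C3 carries the methyl group, whose carbon is C4 and whose hydrogen H4 is the one that moves.

Reading across the arrow, the H4-C1 bond forms and the H4-C4 bond breaks. C4-C3 rises to a double bond, C3-C9 drops to a single bond, C9-C10 rises to a double bond, and C1-N7 drops from a triple to a double bond. The ring stays five-membered and now carries a methylene end on C3.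

As drawn, from left to right, this step is a [1,6] shift of hydrogen from a methyl group, cis to the dipole on the far carbon of the vinyl group, to the nitrile carbon of a C-vinyl nitrile ylide, giving a 2-azatriene.

As a synthetic chemist, I have two plain questions about this move. How much energy does the hydrogen need to get across, and what is the energy balance of the whole step? A third question goes with them: how far do those numbers differ from one level to the next?

The saddle point and the minima on both sides were optimised at B3LYP-D3(BJ)/def2-SVP, and each other level here is a single point on those geometries.

Energies are given in electronic energy at B3LYP-D3(BJ)/def2-SVP in the gas phase and a barrier is counted from the reactant at its lowest located minimum, unless something else is named. For the passage of H4 across to C1, the calculation finds a barrier of 15.1 kcal/mol at B3LYP-D3(BJ)/def2-SVP in the gas phase, in electronic energy, above the reactant at its lowest located minimum. The balance for the whole step is a -21.1 kcal/mol reaction energy at B3LYP-D3(BJ)/def2-SVP in the gas phase, in electronic energy, between the reactant and the product, each at its lowest located minimum.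

Now take the next functional on the same basis set, B3LYP/def2-SVP. This single point gives a barrier of 17.1 kcal/mol at B3LYP/def2-SVP//B3LYP-D3(BJ)/def2-SVP in the gas phase, in electronic energy, above the reactant at its lowest located minimum. The step as a whole comes to a -20.3 kcal/mol reaction energy at B3LYP/def2-SVP//B3LYP-D3(BJ)/def2-SVP in the gas phase, in electronic energy, between the reactant and the product, each at its lowest located minimum. Set against the geometry's own level, going from B3LYP-D3(BJ)/def2-SVP to B3LYP/def2-SVP//B3LYP-D3(BJ)/def2-SVP, in electronic energy in the gas phase, raises the barrier, counted from the reactant at its lowest located minimum, by 2.0 kcal/mol.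

Then comes the other basis set, with B3LYP-D3(BJ)/def2-TZVP. Here the hydrogen transfer has a barrier of 17.0 kcal/mol at B3LYP-D3(BJ)/def2-TZVP//B3LYP-D3(BJ)/def2-SVP in the gas phase, in electronic energy, above the reactant at its lowest located minimum. For the full step, this single point has a -21.0 kcal/mol reaction energy at B3LYP-D3(BJ)/def2-TZVP//B3LYP-D3(BJ)/def2-SVP in the gas phase, in electronic energy, between the reactant and the product, each at its lowest located minimum. Against the geometry's own level once again, going from B3LYP-D3(BJ)/def2-SVP to B3LYP-D3(BJ)/def2-TZVP//B3LYP-D3(BJ)/def2-SVP, in electronic energy in the gas phase, raises the barrier, counted from the reactant at its lowest located minimum, by 1.9 kcal/mol.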